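Two bonds have to break in `CC(C)(C)[C@@H:4]1[O:7][O:1][O:5][C@H:2]1C>>C[CH:2]=[O:5].CC(C)(C)/[CH:4]=[O+:7]/[O-:1]`: C4-C2 and O1-O5. As drawn, from left to right, this step is a cycloreversion of a primary ozonide to a carbonyl oxide and a carbonyl compound. The reactant `C[C@@H:2]1[O:5][O:1][O:7][C@H:4]1C(C)(C)C` is a five-membered ring of two carbons and three oxygens, with the oxygens in an unbroken row, O7, O1 and O5. C4 is bonded to O7, C2 is bonded to O5, and C4 and C2 are bonded to each other. C4 carries a tert-butyl group and one hydrogen; C2 carries a methyl group and one hydrogen. Both ring carbons are drawn with a defined configuration. The two breaks divide the ring into a piece of one carbon and one oxygen and a piece of one carbon and two oxygens. The step joins no atoms that were apart: every pair bonded in the products is already bonded in the reactant. C2-O5 rises to a double bond in the carbonyl compound `CC=O`. C4-O7 rises to a double bond in the carbonyl oxide `CC(C)(C)/[CH:4]=[O+:7]/[O-:1]`, where O7 bears a formal positive charge and the end oxygen O1, now bonded to O7 alone, bears a formal negative charge. Gas phase, electronic energies, barriers from the reactant at its lowest located minimum; the geometries come from B3LYP-D3(BJ)/def2-SVP. This step's barrier is 18.9 kcal/mol at B3LYP-D3(BJ)/def2-SVP and 18.6 kcal/mol at B3LYP-D3(BJ)/def2-TZVP: it moves by -0.3 kcal/mol. That move has a median of +0.5 kcal/mol in its class (31 steps computed alike) and runs from -0.2 kcal/mol to +1.3 kcal/mol in eight of ten: this step lies under the lower end of that span. A small median move, +0.5 kcal/mol: the allowance is what to mind; take the barrier at B3LYP-D3(BJ)/def2-SVP of a next step computed alike and add the median of its class; the barrier at B3LYP-D3(BJ)/def2-TZVP should lie within 0.8 kcal/mol of that: in the class itself that held for eight of ten or more of the steps. This step's own two misses: 0.3 kcal/mol with nothing added, 0.8 kcal/mol with the median added (19.4 kcal/mol against 18.6 kcal/mol); the second is within the allowance; here the barrier at B3LYP-D3(BJ)/def2-SVP taken as it is lies nearer than the sum; the allowance is the longer of the span's two sides from the median, so a step beyond the end nearer the median can still lie within the allowance. This step is itself among the 31 steps counted.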